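How high is the barrier for `Cc1cc([S@:3]([CH2:9][CH:6]=[CH2:7])=[O:5])c(NC(=O)N(Cc2ccc(Oc3ccc(F)cc3)cc2)C2CCCCCC2)c(C)n1>>c1c(C)nc(C)c(NC(N(Cc2ccc(Oc3ccc(cc3)F)cc2)C2CCCCCC2)=O)c1[S:3][O:5][CH2:7][CH:6]=[CH2:9]`, and how long are the two bonds that change at its transition state?

Seeing only the structures, the forecaster reasoned that the sulfur to allyl carbon bond was weak and that the sulfinyl oxygen was a good internal nucleophile. As drawn, the step is a [2,3]-sigmatropic shift of an allyl sulfoxide. Let us read the drawing slowly. In the reactant S3 carries O5, the pyridine ring and C9, while C9 is joined to C6, and C6 is doubly bonded to C7. In the product S3 is bonded to O5, O5 to C7 and C7 to C6, and C6 is doubly bonded to C9. So C7-O5 forms and C9-S3 breaks. S3-O5 and C7-C6 each drop to a single bond, and C6-C9 becomes double.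

Now for the height of the barrier. The forecaster reasoned that those two features would ease the step. The forecaster thought that the electron-poor pyridine ring on sulfur should slightly stabilise the developing sulfenate. Against that, the forecaster reasoned that the hydrogen on the urea nitrogen would make a weak contact with the basic sulfinyl oxygen in the reactant. It thought that this contact would weaken as the oxygen lost charge. The forecaster judged that these effects would roughly offset, with perhaps a slight net increase in the barrier.

Then the lengths. The forecaster expected the breaking C9-S3 bond to be long at the saddle point, given the large radius of sulfur. The forecaster expected the forming C7-O5 bond to stay well above its final length, with the oxygen bonding behind the cleavage. The forecaster pictured the allyl unit loosely held between both termini.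

Now let us turn to the calculation. Behind both energies and geometries stands OrbMol v2, which is a neural network potential. Gas-phase electronic energy is meant, measured from the path's first minimum. The overall balance of the step is a -1.7 kcal/mol reaction energy, from one end of the path to the other. For the transition state itself, the calculation shows a 23.8 kcal/mol barrier. The blind guess of 21.0 kcal/mol for the barrier lies 2.8 kcal/mol under the calculated value. The path began from a single initial conformer.

What does that structure look like? The bond orders are Wiberg values, computed with GFN2-xTB. The saddle point has a C7-O5 bond order of 0.34 in the transition state and a C9-S3 bond order of 0.38. Beside these, the same structure shows an S3-O5 bond order of 1.60, a C6-C9 bond order of 1.48 and a C7-C6 bond order of 1.45.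

How long is the bond that breaks? The optimised structures have a C9-S3 distance of 1.83 Å at the start of the path and C9-S3 measuring 2.40 Å in the transition structure. The forecast of 2.40 Å for C9-S3 is exactly the calculated value.

And the bond that forms? The computed geometries have C7-O5 of length 1.43 Å in the path's last minimum and C7-O5 measuring 2.00 Å at the saddle. The guess of 2.12 Å for C7-O5 is 0.12 Å longer than the calculated value. The potential imitates ωB97M-V/def2-TZVPD. The energy of the saddle point was lowered by three tenths of a kcal/mol, to agree with DFT on similar steps. The sign of the gas-phase reaction energy is no guide to solution, where an allylic sulfoxide is as a rule favoured over its sulfenate, though less so with an electron-poor ring on sulfur.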